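A forecaster who sees only the structures would first notice three nitrogens in a row on one molecule and a triple bond between two carbons on the other. The reaction as drawn is `C/[N:2]=[N+:3](\C)[N-:5]c1c(F)c(F)c(F)c(F)c1F.[CH:6]#[CH:8]>>C[N:2]1[N:3](C)[N:5](c2c(F)c(F)c(F)c(F)c2F)[CH:8]=[CH:6]1`. As drawn, from left to right, this step is a 1,3-dipolar cycloaddition of an azimine to an alkyne. Partner A is `C/[N:2]=[N+:3](\C)[N-:5]c1c(F)c(F)c(F)c(F)c1F`, which bears N2, N3 and N5, and partner B is `[CH:6]#[CH:8]`, which bears C6 and C8.

In partner A, N2 carries a methyl group and a formal double bond to N3. N3 is the central nitrogen, is formally cationic and carries the second methyl group. N5 is the formally anionic terminus and carries the pentafluorophenyl group, an aryl ring with five fluorine atoms. In partner B, C6 and C8 each bear one hydrogen. Two bonds form, N2-C6 and N5-C8, and they close a five-membered ring of N2, N3, N5, C8 and C6. N2-N3 drops to a single bond. In the product, C6 and C8 are joined by a double bond.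

The forecaster pictured the azimine as an allyl-type dipole with three nitrogens. It reasoned that acetylene would be a poor partner for any dipole because its empty orbitals lie high. The dipole should then act as the electron donor. The forecaster expected the pentafluorophenyl group to pull density out of N5 and to lower the filled frontier orbital of the dipole. That pull should shrink the coefficient of this orbital on N5 and move the larger terminal coefficient onto N2. The forecaster concluded that N2-C6 would be the shorter forming bond at the transition state and that N5-C8 would be the longer one. For the barrier, the forecaster assumed an electronic part for a dipole of this kind meeting acetylene. It reasoned that the loss of translational and rotational freedom in a bimolecular association would add free energy on top of that part. The forecaster judged that the ring would be partly built at the saddle point and that the triple bond would still be distant from a double bond. The forecaster concluded that the transition state would be central.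

The height of the climb comes first. What follows is free energy (low modes after Grimme, 1 atm) at ωB97M-V/def2-TZVP on geometries from B3LYP-D3(BJ)/def2-SVP in the gas phase wherever nothing else is named, with each barrier counted from the separated molecules. The calculation gives a barrier in free energy (low modes after Grimme, 1 atm) above the separated molecules at ωB97M-V/def2-TZVP//B3LYP-D3(BJ)/def2-SVP in the gas phase that comes to 35.1 kcal/mol. The blind forecast of 30.0 kcal/mol for the barrier in free energy (low modes after Grimme, 1 atm) above the separated molecules at ωB97M-V/def2-TZVP//B3LYP-D3(BJ)/def2-SVP in the gas phase came out 5.1 kcal/mol too low. For the whole step, from the two molecules to the closed ring, the energy balance is a reaction energy of -37.0 kcal/mol in free energy (low modes after Grimme, 1 atm) between the separate, relaxed molecules of the two sides at ωB97M-V/def2-TZVP//B3LYP-D3(BJ)/def2-SVP in the gas phase. On the way between these ends, the path has a single stage.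

The frontier orbitals of the two molecules come next. Partner A offers the HOMO of partner A at -6.0 eV at B3LYP-D3(BJ)/def2-SVP and the LUMO of partner A at -2.0 eV at B3LYP-D3(BJ)/def2-SVP. Partner B offers the HOMO of partner B at -8.0 eV at B3LYP-D3(BJ)/def2-SVP and the LUMO of partner B at 1.0 eV at B3LYP-D3(BJ)/def2-SVP. Across the two partners, the gap from the HOMO of partner A to the LUMO of partner B at B3LYP-D3(BJ)/def2-SVP, 6.9 eV, is larger than the gap from the HOMO of partner B to the LUMO of partner A at B3LYP-D3(BJ)/def2-SVP, 6.0 eV. Judged by these gaps, the forecast that the dipole would act as the electron donor does not hold at this level.

Now the geometry of the ring as it closes. The optimised saddle point has N2-C6 at 2.04 Å at the transition state. The forecast of 2.18 Å for N2-C6 came out 0.14 Å too long, which counts as a hit. At the other end of the dipole stands N5-C8 at 2.20 Å. The forecast of 2.38 Å for N5-C8 came out 0.18 Å too long. In the closed ring the calculation places N2-C6 at 1.40 Å at the product end of the path and N5-C8 at 1.44 Å.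

The electronic side of the saddle point remains. Charges are IAO charges and bond orders are Wiberg bond orders in the IAO basis, at B3LYP-D3(BJ)/def2-SVP. The two new contacts carry a bond order of 0.40 for N2-C6 at the transition state and a bond order of 0.32 for N5-C8. Among the bonds already present, the saddle point has a bond order of 1.32 for N2-N3, a bond order of 2.51 for C6-C8 and a bond order of 1.23 for N3-N5. One terminus of partner A shows N2 with a charge of -0.21 e at the reactant end of the path and N2 with a charge of -0.17 e at the transition state. The other terminus shows N5 with a charge of -0.30 e at the reactant end of the path and N5 with a charge of -0.21 e at the transition state. On partner B the pairs are C6 with a charge of -0.22 e at the reactant end of the path with C6 with a charge of -0.19 e at the transition state, and C8 with a charge of -0.19 e at the reactant end of the path with C8 with a charge of -0.17 e at the transition state. Over each whole molecule the calculation assigns a net charge of 0.00 e on partner A at the transition state and a net charge of 0.00 e on partner B at the transition state.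

How far has the ring closed at this point? N2-C6 stands at 36% of its change in bond order at the transition state, and N5-C8 stands at 31% of its change in bond order. The two forming bonds have made 33% of their change in bond order on average. The blind forecast that the transition state would be central does not hold: the saddle point is early.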